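At the reactant end of the path, before any bond has started to change, one bicyclic molecule stands on the left of the reaction: `CO[C@@:7]12[CH:10]=[CH:4][C@@H:11]([C:1](=O)[O:3]1)[C:9](OC)=[C:6]2C>>CO[c:7]1[cH:10][cH:4][cH:11][c:9](OC)[c:6]1C.O=[C:1]=[O:3]`. As drawn, from left to right, this step is a retro-Diels-Alder loss of carbon dioxide from the bicyclic adduct of a 2-pyrone and an alkyne.

The reactant, `CO[C@@:7]12[CH:10]=[CH:4][C@@H:11]([C:1](=O)[O:3]1)[C:9](OC)=[C:6]2C`, is built on a ring of six carbons, which runs C7, C10, C4, C11, C9, C6 and back to C7. C7 and C11 are the bridgeheads of the bicycle. A lactone bridge of C1 and O3 links them across this ring: O3 is bonded to C7, and C1 is bonded to C11. C1 also carries the carbonyl oxygen. Within the carbocycle, C4-C10 and C9-C6 are drawn double, and the remaining ring bonds are drawn single.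

The groups at these atoms are easily read off. C7 carries a methoxy group beside O3, which places two oxygens on that carbon and leaves it with no hydrogen. C11 carries one hydrogen. C6, the neighbour of C7, carries a methyl group. C9, the neighbour of C11, carries the second methoxy group. C10 and C4 carry one hydrogen each. The two ends of the lactone bridge therefore stand on different carbons: its oxygen end on a carbon with a methoxy group, its carbon end on a carbon with a hydrogen.

On the right of the reaction stand two molecules, `CO[c:7]1[cH:10][cH:4][cH:11][c:9](OC)[c:6]1C` and `O=[C:1]=[O:3]`. Two bonds break, C11-C1 and C7-O3, and no new bond forms between atoms that were apart. Once both are gone, the bridge has left the bicycle as carbon dioxide, and O3-C1 rises to a double bond. C11 is then bonded to C4, C9 and its hydrogen, and C7 to C10, C6 and its methoxy oxygen. The ring bonds C11-C4, C11-C9, C10-C7 and C7-C6, drawn single in the reactant, gain double-bond character. The six carbons of the ring end up as a benzene ring. Its substituents are those of the reactant: a methoxy group on C7, a methyl group on C6 and a methoxy group on C9, with the methyl group between the two methoxy groups.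

Counted from the minimum at the reactant end of the path, the energies are electronic, at B3LYP-D3(BJ)/def2-SVP in the gas phase; how far a bond has come is measured by the share made of its change in Wiberg bond order from end to end of the path. The step has a barrier of 4.3 kcal/mol and a reaction energy of -52.9 kcal/mol. At the saddle point C11-C1 measures 1.62 Å (bond order 0.80) and C7-O3 measures 1.85 Å (bond order 0.47). On the mean the two breaking bonds have come 27% of their way at the saddle point; the 372 steps of its class computed alike show a median of 39%, eight of ten between 36% and 41%: this step lies under the lower end of that span. Halved at the median of their reaction energies, -53.4 kcal/mol, these steps show a median of 39% at the saddle points of the more downhill half and of 39% in the other half: within a point of each other: in this class the two halves do not part; this step is of the less downhill half. Three classes computed alike, in the order of their median reaction energies, each with that median and with the median of how far the bonds have come at its saddle points: this step's own class, 372 steps: -53.4 kcal/mol, 39%; 507 steps of the kind a 1,3-dipolar cycloaddition of an azide to an alkene: -20.3 kcal/mol, 35%; 81 steps of the kind a 1,5-electrocyclisation of a vinyldiazo compound to a 3H-pyrazole: -4.2 kcal/mol, 41%. Over the steps of this step's class the bond in C11-C1's place is the further along at the saddle point in 0 of every 100, the one in C7-O3's place in 83; in 17 the two are level or no call can be made; in this step C7-O3 is the further along. Within 3 points of the median of this step's class: there lie eight of ten or more of its steps, and so much a next step of the class has to allow for. At the more reliable ωB97M-V/def2-TZVP the median reaction energy for the 1,5-electrocyclisation of a vinyldiazo compound to a 3H-pyrazole would be about -11 kcal/mol in place of -4.2 kcal/mol.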